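Which bonds change in this step, in what sequence, and how high is its barrier?

In `COC[c:2]1nc[cH:3][n:7][n:4]1.Fc1ccc([C:1]#[CH:5])cc1>>COC[c:2]1nc[cH:3][cH:5][c:1]1-c1ccc(F)cc1.[N:7]#[N:4]`, a methoxymethyl group sits on C2, which is bonded to N4 and to an unlabelled ring nitrogen. C3 carries a hydrogen and is bonded to N7, while N4 and N7 are bonded to each other. C2 and C3 stand across the ring from one another. On the alkyne, C1 bears the fluorophenyl group and C5 bears a hydrogen. Partner A is `COC[c:2]1nc[cH:3][n:7][n:4]1`, which bears C2, C3, N4 and N7, and partner B is `[CH:5]#[C:1]c1ccc(F)cc1`, which bears C1 and C5.

Two bonds form, C2-C1 and C3-C5, and two break, C2-N4 and N7-C3. The atoms N4 and N7 leave as dinitrogen.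

The step drawn here, read from left to right, is a Diels-Alder reaction of a triazine or pyridazine with an alkyne in which dinitrogen leaves in the same kinetic step. From the saddle point the path followed at this level leads down to the aromatic ring and dinitrogen and passes the bicyclic adduct's geometry without stopping at a minimum.

Do the two new bonds grow at one pace, and have the two ring bonds begun to give way? At the transition state the calculation finds lengths of 2.52 Å for C2-C1 and 1.94 Å for C3-C5 and 1.37 Å for C2-N4 and 1.39 Å for N7-C3 at the transition state. For comparison, the reactant end of the path has a C2-N4 distance of 1.33 Å at the reactant end of the path and an N7-C3 distance of 1.33 Å.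

How far has each bond come in electronic terms? Charges are IAO charges and bond orders are Wiberg bond orders in the IAO basis, at B3LYP-D3(BJ)/def2-SVP. The bond order of C3-C5 at the transition state, 0.48, is larger than that of C2-C1, 0.21. C3-C5 has made 33% of its change in bond order at the transition state, and the four forming and breaking bonds have made 20% of their change in bond order on average. As for the sequence, along the path C2-N4 lags behind C3-C5.

Where between reactant and product does this saddle point lie? The transition state is early. And what is the shape of the whole path? The path runs in two stages through a single transition state, with no minimum between them.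

Which partner gives electrons on the way up? Partner B has given up 0.08 e of charge at the transition state, and partner A has taken up 0.08 e of charge at the transition state. The orbital energies offer a second view of the same question: the gap from the HOMO of partner B to the LUMO of partner A at B3LYP-D3(BJ)/def2-SVP, 4.3 eV, is smaller than the gap from the HOMO of partner A to the LUMO of partner B at B3LYP-D3(BJ)/def2-SVP, 5.4 eV.

The remaining questions concern energy. Unless something else is named, barriers are counted from the complex of the two partners and given in electronic energy, in the gas phase, at ωB97M-V/def2-TZVP//B3LYP-D3(BJ)/def2-SVP. What does it cost to bend each partner into shape? The electronic distortion energy of partner B at B3LYP-D3(BJ)/def2-SVP in the gas phase, 12.4 kcal/mol, is smaller than that of partner A, 20.7 kcal/mol.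

How high is the step as a whole? The calculation gives a barrier of 30.2 kcal/mol above the complex of the two partners, in electronic energy at ωB97M-V/def2-TZVP//B3LYP-D3(BJ)/def2-SVP in the gas phase. And where does the step end? Its two ends are separated by a reaction energy of -96.6 kcal/mol between the minima at the two ends of the path, in electronic energy at ωB97M-V/def2-TZVP//B3LYP-D3(BJ)/def2-SVP in the gas phase.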